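Which bonds have to be made and which broken in `CS[C:4](=[S:3])[O:8][c:6]1cccc(OC(C)=O)c1>>CS[C:4]([S:3][c:6]1cccc(OC(C)=O)c1)=[O:8]`? C6-S3 has to form, and C6-O8 has to break.

The step drawn here, read from left to right, is a 1,3 shift of an aryl group from oxygen to sulfur in O-aryl thiono compounds.

What is the reactant? The molecule `CSC(=S)Oc1cccc(OC(C)=O)c1` is a dithiocarbonate ester that carries a substituted benzene ring on one side and a methylsulfanyl group on the other.

What stands at the reacting atoms? C4 has three neighbours: S3 by a double bond, O8 by a single bond, and the sulfur of the methylsulfanyl group by a single bond. S3 is a terminal atom, bound to C4 alone. O8 links C4 to the ring. C6 is a ring carbon with two ring neighbours, and O8 is its substituent.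

How far apart are the two atoms that exchange C6? O8 and S3 are both bonded to C4, so they stand one atom apart.

What else does the ring carry? An acetoxy group stands meta to C6, with one ring carbon bearing hydrogen between them. The ester oxygen of this group is bound to the ring, and its carbonyl carbon carries a methyl group.

What happens at C4? In the drawing, O8-C4 rises to a double bond and C4-S3 drops to a single bond.

What is new in the product `CS[C:4](=[O:8])[S:3][c:6]1cccc(OC(C)=O)c1`? C6 now bears S3, S3 links the ring to C4, and O8 is a carbonyl oxygen bound to C4 alone.

Both barriers count from the reactant at its lowest located minimum, at B3LYP-D3(BJ)/def2-SVP, with geometries and harmonic frequencies of that level, as an ideal gas at 298.15 K and 1 atm; in this class one molecule passes through the saddle point. A Gibbs free energy of activation adds to the electronic barrier the changes in zero-point energy, thermal enthalpy and, times minus the temperature, entropy. This step has an electronic barrier of 40.3 kcal/mol; in free energy it stands at 39.5 kcal/mol: a correction of -0.8 kcal/mol. A median correction of -1.1 kcal/mol comes from 253 counted steps of the class; the range -1.8 kcal/mol to -0.4 kcal/mol covers four of five; the step told here lies inside that range. The rule to carry over: electronic barrier less 1.1 kcal/mol gives the barrier in free energy, within 0.7 kcal/mol for at least four in five counted steps. On this step the rule predicts 39.2 kcal/mol, the calculation finds 39.5 kcal/mol, 0.3 kcal/mol away, inside the margin.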